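Start at the reactant end of the path, with the two partners as you see them drawn: `C/[N+:7]([O-:9])=[CH:4]/C1CC1.C/[CH:2]=[CH:8]/CC#N>>C[N:7]1[O:9][C@@H:2](C)[C@H:8](CC#N)[C@@H:4]1C1CC1`. The step drawn here, read from left to right, is a 1,3-dipolar cycloaddition of a nitrone to an alkene. Take the left partner, `C/[N+:7]([O-:9])=[CH:4]/C1CC1`, and read it atom by atom. N7 carries a methyl group and the plus sign, O9 sits on N7 and bears the minus sign, and C4 is double-bonded to N7 and holds a hydrogen and a cyclopropyl ring. Now take the right partner, `C/[CH:2]=[CH:8]/CC#N`. Its double bond joins C2, which holds a methyl group, to C8, which holds a methylene group bearing the cyano group.

Set these beside the right-hand side of the reaction, `C[N:7]1[O:9][C@@H:2](C)[C@H:8](CC#N)[C@@H:4]1C1CC1`. Two bonds form: C4-C8 and O9-C2. Follow the ring round and you pass N7, O9, C2, C8 and C4, five atoms, and you are back at N7. You will read these changes in numbers, and one term needs fixing. By bond order is meant the Wiberg bond order in the IAO basis, by charge the IAO charge. In the drawing, C4-N7 drops to a single bond, and C8-C2 drops to a single bond.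

Two matters stay open, and you take each as you reach it. The level is B3LYP-D3(BJ)/def2-SVP in the gas phase, the energies are given in electronic energy and a barrier is counted from the complex of the two partners, unless something else is named. Keep your eye on the pair C4 and C8, and on the pair O9 and C2: at 3% of the stretch of the path in which the bonds change, the electronic energy at B3LYP-D3(BJ)/def2-SVP in the gas phase is 8.9 kcal/mol above the complex of the two partners, with C4-C8 at 2.79 Å (bond order 0.05), O9-C2 at 2.54 Å (0.06).

Now to the top of the climb. Where does the transition state lie? 51% of the stretch of the path in which the bonds change lies before the transition state. And how high does it stand? The climb comes out as a 19.5 kcal/mol barrier at B3LYP-D3(BJ)/def2-SVP in the gas phase, in electronic energy, above the complex of the two partners. Beside it the calculation places a 23.1 kcal/mol barrier at ωB97M-V/def2-TZVP//B3LYP-D3(BJ)/def2-SVP in the gas phase, in electronic energy, above the complex of the two partners.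

How far have the two forming bonds come at the transition state? The two forming bonds have made 38% of their change in bond order at the transition state, on average: by that measure (under 40% early, over 60% late) it is early; where it lies on the way, in per cent of the stretch, is another measure. Which of O9-C2 and C4-C8 has come further there? O9-C2 and C4-C8 are about equally far along at the transition state.

Now you look at the whole stretch. Do C4-C8 and O9-C2 change together, or one after the other? Along the path C4-C8 and O9-C2 change together. Take each bond's own progress: C4-C8 has made half of its change by 58% of the stretch of the path in which the bonds change, and O9-C2 has made half of its change by 59% of that stretch. The path has a single stage.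

Return to C4-C8 and O9-C2: at 98% of the stretch of the path in which the bonds change, the electronic energy at B3LYP-D3(BJ)/def2-SVP in the gas phase is 9.8 kcal/mol below the complex of the two partners, with C4-C8 at 1.68 Å (bond order 0.90), O9-C2 at 1.55 Å (0.87). The point at 98% of that stretch is not the path's end: its energy stands 10.4 kcal/mol above the minimum at the product end of the path. The calculation gives a reaction energy of -20.2 kcal/mol at B3LYP-D3(BJ)/def2-SVP in the gas phase, in electronic energy, between the minima at the two ends of the path.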